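On the board we have `COC[C:10](/[CH:2]=[CH:5]\[CH:11]=[CH2:1])=[CH:9]/[CH:8]=[CH2:4]>>COC[C:10]1=[CH:2]/[CH:5]=[CH:11]\[CH2:1][CH2:4]/[CH:8]=[CH:9]\1`. The methoxymethyl group sits on C10, in the interior of the chain, and C10 is bonded to C2 and C9. The chain runs C1, C11, C5, C2, C10, C9, C8, C4, so its two methylene ends are C1 and C4, and these carry hydrogens alone. One bond forms, C1-C4. The product carries a ring of eight carbons. Along the chain, C1-C11, C5-C2, C10-C9 and C8-C4 each drop to a single bond, while C11-C5, C2-C10 and C9-C8 each rise to a double bond. What does this leave us to ask? How far apart are the two ends at the saddle point, where do the bonds along the chain stand there, how high is the climb, and where does the step end?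

As drawn, from left to right, this step is an 8 pi electrocyclic ring closure of an octatetraene. The barrier is counted from the lowest conformer of the tetraene; the reactant end of the computed path is a coiled form of the chain that lies above that conformer, so a height counted from that end is smaller and is not the barrier of the reaction.

Let us take the saddle point. The optimised structure has C1-C4 measuring 2.33 Å at the transition state, against C1-C4 measuring 1.53 Å at the product end of the path. Now the bonds themselves: bond orders are Wiberg bond orders in the IAO basis and charges are IAO charges, at B3LYP-D3(BJ)/def2-SVP. How far has the new bond come? We find a C1-C4 bond order of 0.30 at the transition state, and C1-C4 stands at 28% of its change in bond order. What about the chain? At the methylene ends we have a C1-C11 bond order of 1.55 and a C8-C4 bond order of 1.55. Around C10, which bears the methoxymethyl group, we have a C2-C10 bond order of 1.31 and a C10-C9 bond order of 1.47. Where does this point lie between reactant and product? The transition state is early.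

How high is the climb? Unless something else is named, barriers are counted from the reactant at its lowest located minimum and given in electronic energy, in the gas phase, at ωB97M-V/def2-TZVP//B3LYP-D3(BJ)/def2-SVP. The calculation gives a barrier that comes to 15.0 kcal/mol above the reactant at its lowest located minimum, in electronic energy at ωB97M-V/def2-TZVP//B3LYP-D3(BJ)/def2-SVP in the gas phase. And where does the step end? We arrive at a -16.7 kcal/mol reaction energy between the reactant and the product, each at its lowest located minimum, in electronic energy at ωB97M-V/def2-TZVP//B3LYP-D3(BJ)/def2-SVP in the gas phase.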